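`C1CC1[N+:5](=[CH2:3])[O-:8].N#C[C:9]#[C:7]C#N`

Notes to self on what "the barrier" means for this cycloaddition. The ring in which the bonds change has five atoms: C3, N5 and O8 from `C1CC1[N+:5](=[CH2:3])[O-:8]`, C9 and C7 from `N#C[C:9]#[C:7]C#N`. N5 carries the cyclopropyl group and the formal positive charge, O8 the formal negative charge, and C3 is the methylene end. C9 and C7 each carry a cyano group. Two bonds form: C3-C9 is a new bond and O8-C7 is a new bond. C3-N5 drops to a single bond, and the triple bond C9-C7 is drawn as a double bond in the product `N#CC1=C(C#N)ON(C2CC2)C1`.

How high is the saddle point, and how does that number depend on the way it is quoted? Convention for these notes: unless something else is named, an energy here is an electronic energy at ωB97M-V/def2-TZVP on geometries from B3LYP-D3(BJ)/def2-SVP in the gas phase, and a barrier is counted from the separated molecules.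

On that footing the calculation gives a barrier in electronic energy above the separated molecules at ωB97M-V/def2-TZVP//B3LYP-D3(BJ)/def2-SVP in the gas phase that comes to 4.6 kcal/mol.

Now the kinds of energy, one after another. Zero-point energy is the vibrational energy that a molecule keeps even in its ground vibrational state. With that term included I get a barrier in electronic energy with zero-point energy above the separated molecules at ωB97M-V/def2-TZVP//B3LYP-D3(BJ)/def2-SVP in the gas phase that comes to 5.5 kcal/mol. Next in the chain stands a barrier in enthalpy above the separated molecules at ωB97M-V/def2-TZVP//B3LYP-D3(BJ)/def2-SVP in the gas phase that comes to 5.1 kcal/mol. As for the thermal terms themselves, going from electronic energy to enthalpy at B3LYP-D3(BJ)/def2-SVP in the gas phase moves the barrier, counted from the separated molecules, by 0.4 kcal/mol, which counts as about the same. What does the step to free energy do? Here going from electronic energy to free energy (harmonic, 1 atm) at B3LYP-D3(BJ)/def2-SVP in the gas phase raises the barrier, counted from the separated molecules, by 11.4 kcal/mol. The saddle point then shows a barrier in free energy (harmonic, 1 atm) above the separated molecules at ωB97M-V/def2-TZVP//B3LYP-D3(BJ)/def2-SVP in the gas phase that comes to 16.0 kcal/mol. Treating the low modes differently leads to a barrier in free energy (low modes after Grimme, 1 atm) above the separated molecules at ωB97M-V/def2-TZVP//B3LYP-D3(BJ)/def2-SVP in the gas phase that comes to 16.7 kcal/mol. Changing the standard state as well leaves a barrier in free energy (low modes after Grimme, 1 M) above the separated molecules at ωB97M-V/def2-TZVP//B3LYP-D3(BJ)/def2-SVP in the gas phase that comes to 14.8 kcal/mol.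

Now the level of theory, geometries untouched. Side by side, the barrier in electronic energy above the separated molecules in the gas phase, always with the saddle point and the minima on both sides as optimised at B3LYP-D3(BJ)/def2-SVP, comes to 1.7 kcal/mol at B3LYP-D3(BJ)/def2-SVP, 7.5 kcal/mol at B3LYP/6-31G(d), 5.9 kcal/mol at M06-2X/def2-TZVP, 3.0 kcal/mol at ωB97X-D/def2-SVP and 4.6 kcal/mol at ωB97M-V/def2-TZVP. Written as shifts: set against B3LYP-D3(BJ)/def2-SVP, B3LYP/6-31G(d)//B3LYP-D3(BJ)/def2-SVP raises the barrier, counted from the separated molecules, by 5.9 kcal/mol, both in electronic energy in the gas phase. Likewise, set against B3LYP-D3(BJ)/def2-SVP, M06-2X/def2-TZVP//B3LYP-D3(BJ)/def2-SVP raises the barrier, counted from the separated molecules, by 4.2 kcal/mol, both in electronic energy in the gas phase. And finally, set against B3LYP-D3(BJ)/def2-SVP, ωB97X-D/def2-SVP//B3LYP-D3(BJ)/def2-SVP raises the barrier, counted from the separated molecules, by 1.4 kcal/mol, both in electronic energy in the gas phase.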